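In `CC(=O)N(C)[C:4]1=[CH:8][CH2:2][S:1](=O)(=O)[C:3]1(C)C>>CC(=O)N(C)[C:4]([CH:8]=[CH2:2])=[C:3](C)C.O=[S:1]=O`, C2-S1 and C3-S1 break, and both are bonds to S1, which leaves the ring with its two oxygen atoms. In the carbon chain that remains, C8-C4 drops to a single bond, C2-C8 rises to a double bond and C4-C3 rises to a double bond.

The step drawn here, read from left to right, is a cheletropic loss of sulfur dioxide from a 3-sulfolene to a diene.

The ring as drawn has five atoms: S1, C2, C8, C4 and C3. C2 is a methylene carbon, and C8 carries one hydrogen. C3 carries two methyl groups. C4 carries a nitrogen that bears a methyl group and an acetyl group. The two carbons attached to the sulfur thus differ in their substituents. The drawing does not say how the two bonds share the work of breaking, or what the chain does while they break. With two such different carbons on the sulfur, how long are the two breaking bonds at the transition state?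

The path starts with a C2-S1 distance of 1.84 Å at the reactant end of the path and a C3-S1 distance of 1.89 Å. The optimised saddle point shows lengths of 2.41 Å for C2-S1 and 2.26 Å for C3-S1 at the transition state. The charges are IAO charges and the bond orders are of Wiberg's kind, in the IAO basis, at B3LYP-D3(BJ)/def2-SVP. How far has each bond come, judged by that order? The bond order of C3-S1 at the transition state, 0.36, is larger than that of C2-S1, 0.30. As a share of the whole change, C2-S1 stands at 61% of its change in bond order at the transition state, and C3-S1 stands at 52% of its change in bond order. And what of the carbon chain, where three bonds are being reshaped? Its bonds at the saddle point carry a bond order of 1.42 for C2-C8, a bond order of 1.24 for C4-C3 and a bond order of 1.45 for C8-C4.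

Where between reactant and product does this structure lie? The saddle point is central, and the path has a single stage. What motion leads through it? The structure has a single imaginary frequency of 280i cm-1, and of the stretching of the two breaking bonds in the imaginary mode, C2-S1 makes up 61%.

Does charge move between the sulfur and the two carbons it is leaving? The calculation pairs S1 with a charge of 1.87 e at the reactant end of the path with S1 with a charge of 1.48 e at the transition state. The methylene end pairs C2 with a charge of -0.44 e at the reactant end of the path with C2 with a charge of -0.31 e at the transition state. The other end pairs C3 with a charge of -0.11 e at the reactant end of the path with C3 with a charge of 0.00 e at the transition state.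

How high is this point, and where does the step end? Unless the sentence names something else, read every energy as electronic energy at ωB97X-D/def2-SVP on geometries from B3LYP-D3(BJ)/def2-SVP in the gas phase and every barrier as measured from the reactant at its lowest located minimum. The step has a barrier that comes to 29.5 kcal/mol in electronic energy above the reactant at its lowest located minimum at ωB97X-D/def2-SVP//B3LYP-D3(BJ)/def2-SVP in the gas phase. Between the reactant and the two products, the diene `C=CC(=C(C)C)N(C)C(C)=O` and sulfur dioxide `O=S=O`, the calculation finds a reaction energy of 13.0 kcal/mol in electronic energy between the separate, relaxed molecules of the two sides at ωB97X-D/def2-SVP//B3LYP-D3(BJ)/def2-SVP in the gas phase.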